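`C[c:7]1[n:2][n:1][n:8](-c2ccco2)[n:6]1`

On the left-hand side a methyl group sits on C7 and a furan ring sits on N8, joined through the ring carbon next to the furan oxygen: `C[c:7]1[n:2][n:1][n:8](-c2ccco2)[n:6]1>>C[C:7]#[N+:6][N-:8]c1ccco1.[N:2]#[N:1]`. The step drawn here, read from left to right, is a loss of dinitrogen from a 2-substituted tetrazole to a nitrile imine. The reactant `C[c:7]1[n:2][n:1][n:8](-c2ccco2)[n:6]1` is a five-membered ring of one carbon and four nitrogens, running C7, N2, N1, N8, N6 and back to C7. C7 has two ring nitrogens as neighbours, N2 and N6, and its one substituent is the methyl group. N8 stands between N1 and N6, and it is the one ring nitrogen that carries a substituent. N1 and N2 have no group on them. On the right stand two separate molecules. One is the open-chain `C[C:7]#[N+:6][N-:8]c1ccco1`, whose chain runs from C7 through N6 to N8, drawn with a formal plus charge on N6 and a formal minus charge on N8. The other is dinitrogen, `[N:2]#[N:1]`, made of N1 and N2. The bonds that are gone are C7-N2 and N8-N1, both in the same step. No new pair of atoms is joined on the product side. C7-N6 is drawn there as a triple bond, and N1-N2 is drawn as a triple bond too.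

A reaction energy is the difference between the separate, relaxed molecules of the two sides; the geometries come from B3LYP-D3(BJ)/def2-SVP and stay the same at both levels; electronic energies in the gas phase are used throughout. At B3LYP-D3(BJ)/def2-SVP this step's reaction energy is 15.8 kcal/mol; at B3LYP-D3(BJ)/def2-TZVP it is 9.7 kcal/mol: a shift of -6.1 kcal/mol. Within the class, over 274 counted steps, the shift has a median of -7.1 kcal/mol, eight of ten from -7.6 kcal/mol to -6.4 kcal/mol; among those counted, this step lies over that span. With a further step of this class in hand, the class's rule gives that step's reaction energy at B3LYP-D3(BJ)/def2-TZVP as the one at B3LYP-D3(BJ)/def2-SVP less 7.1 kcal/mol, allowing 0.7 kcal/mol, as far as that span reaches from the median; what the margin covers is the shift's spread among the counted steps, not the error of either level. On this step: 15.8 kcal/mol less 7.1 kcal/mol gives 8.7 kcal/mol; the calculation at B3LYP-D3(BJ)/def2-TZVP has 9.7 kcal/mol; the two values lie 1.0 kcal/mol apart, outside the margin.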